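The forecaster saw the structures of both sides, the bonds that change and what was asked, and it saw no number of the calculation. The step as drawn is `[nH]1c(cc2cc(NS(C)(=O)=O)ccc12)C(N1CCN(c2nc[cH:3][cH:1][c:7]2OC(C)C)CC1)=O.[CH3:8]>>C1CN(CCN1C(c1[nH]c2c(c1)cc(NS(C)(=O)=O)cc2)=O)C1N=C[CH:3][C@H:1]([C:7]=1OC(C)C)[CH3:8]`. As drawn, the step is an addition of a small carbon radical to a ring carbon of a six-membered aromatic ring. In the substrate C1 is an unsubstituted ring carbon bonded to C3 and C7, and C7 bears the isopropoxy group. The methyl radical brings in C8. In the product C1 carries C8 and one hydrogen. The new bond C1-C8 forms, while C1-C3 and C7-C1 each drop to a single bond.

The forecaster reasoned that C1 would become tetrahedral and that the ring would pay for a partial loss of aromatic stabilisation. It reasoned from the barrier expected for a methyl radical adding to a plain benzene ring. The ring nitrogen should help a little, since it could carry spin in the adduct. The alkoxy and amino groups were expected to work against this, because they would push electron density into the ring and reduce polar assistance. The isopropoxy group beside C1 should add a small penalty. Dispersion attraction with so large a substrate might lower the transition state by a small amount. The forecaster concluded that these effects would roughly cancel. The forecaster inferred that an exothermic addition with a modest barrier would have an early transition state. It expected the forming bond to be long there, well beyond a normal single bond.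

The scale is gas-phase electronic energy, from the separated molecules. Behind both geometries and energies stands OrbMol v2, a neural network potential. The calculation puts the overall step at a -18.4 kcal/mol reaction energy between the separated, relaxed molecules of both sides. The climb to the transition state comes out as a barrier of 9.0 kcal/mol. The blind guess of 8.0 kcal/mol for the barrier lies 1.0 kcal/mol under the calculated value. The path started from a single starting conformer.

Now the geometry around the attacked carbon. One ring bond shows C1-C3 at 1.40 Å at the reactant end, a C1-C3 distance of 1.42 Å at the transition state and a C1-C3 distance of 1.49 Å in the path's last minimum. The other ring bond at C1 shows a C7-C1 length of 1.38 Å in the path's first minimum, a C7-C1 distance of 1.40 Å in the transition structure and a C7-C1 distance of 1.49 Å at the path's end. The new bond appears with C1-C8 measuring 1.55 Å at the product end of the path. The picture that remains is the transition state, with C1-C8 measuring 2.16 Å in the transition state. The guess of 2.28 Å for C1-C8 is 0.12 Å longer than the calculated value. The potential mimics ωB97M-V with def2-TZVPD. A fit to DFT on similar steps raised the energy of the separated reactants by four tenths of a kcal/mol.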